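As drawn, the reactant `C[CH:2]([CH3:3])[N:4](N)[O:6]N` has a central carbon, C2, that bears one hydrogen and two methyl groups; one of these methyl carbons is C3. C2 is bonded to the nitrogen N4, which carries an amino group and the oxygen O6, and O6 in turn carries an amino group of its own. In the product `C[C@H:2]([O:6]N)[N:4]([CH3:3])N` the methyl carbon C3 sits on N4 and the aminooxy oxygen O6 sits on C2, while the link between C2 and N4 is drawn on both sides of the arrow. Written with labels, the step is `C[CH:2]([N:4](N)[O:6]N)[CH3:3]>>C[C@H:2]([O:6]N)[N:4](N)[CH3:3]`. Four bonds are involved: C3-N4 forms, C2-O6 forms, C2-C3 breaks and N4-O6 breaks. The reacting atoms C2, C3, N4 and O6 make up a ring of four atoms at the transition state, so the two substituents change places across the bond that joins C2 and N4.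

From the structures alone, the forecaster reasoned that the two migrations are unequal partners. The nitrogen-oxygen bond was thought to be weak in itself, and its cleavage was expected to be eased by the amino group on N4, which should support a nitrogen that is losing electron density. The forecaster argued that a methyl group on saturated carbon has no such help and would move only once a deficiency at N4 pulls it across. It therefore expected N4-O6 to stretch before C2-C3 lengthens. The forecaster pictured the oxygen transfer and the methyl transfer as two overlapping stages of one path, with a transition state that should lie midway in overall progress. On the height of the barrier, the forecaster judged that the carbon-carbon cleavage would be costly but that the weak bond and the amino support should bring the cost down.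

Two conventions are needed for following the path. On energies: unless something else is named, an energy here is an electronic energy at B3LYP-D3(BJ)/def2-SVP in the gas phase, and a barrier is counted from the minimum at the reactant end of the path. On bonding: by bond order is meant the Wiberg bond order in the IAO basis, by charge the IAO charge.

At the reactant end the thing to look at is how the four reacting atoms stand to one another, and above all the oxygen on N4: at 1% of the stretch of the path in which the bonds change the electronic energy at B3LYP-D3(BJ)/def2-SVP in the gas phase is 3.6 kcal/mol above the minimum at the reactant end of the path, with C3-N4 at 2.47 Å (bond order 0.01), C2-O6 at 2.42 Å (0.01), C2-C3 at 1.53 Å (1.00), N4-O6 at 1.65 Å (0.73). From there the eye goes to the methyl carbon C3 and its two possible partners, and to the distance of O6 from C2. Where is the top of the path? In the calculation, the transition state lies at 68% of the stretch of the path in which the bonds change. All four contacts of the ring can be inspected at that place: at 68% of the stretch of the path in which the bonds change the electronic energy at B3LYP-D3(BJ)/def2-SVP in the gas phase is 69.1 kcal/mol above the minimum at the reactant end of the path, with C3-N4 at 2.20 Å (bond order 0.28), C2-O6 at 2.04 Å (0.29), C2-C3 at 2.14 Å (0.34), N4-O6 at 2.40 Å (0.09).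

Concerning the sequence of the two cleavages, the blind forecast that N4-O6 would change before C2-C3 along the path holds: along the path N4-O6 changes before C2-C3. As to the location of the saddle point, the forecast that the transition state would be central holds: judged by how far the bond changes have come, the transition state is central. The forecast that the path would run in two stages does not hold: the path has a single stage.

What remains is the height. The path's own level yields a 69.1 kcal/mol barrier in electronic energy above the minimum at the reactant end of the path at B3LYP-D3(BJ)/def2-SVP in the gas phase. A single-point energy on the same geometries gives a 77.5 kcal/mol barrier in electronic energy above the minimum at the reactant end of the path at ωB97M-V/def2-TZVP//B3LYP-D3(BJ)/def2-SVP in the gas phase. For the height of the climb, the blind forecast of 42.0 kcal/mol for the barrier in electronic energy above the minimum at the reactant end of the path at B3LYP-D3(BJ)/def2-SVP in the gas phase came out 27.1 kcal/mol too low.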